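`C[C:1]([CH:3]=[CH2:8])=[CH2:5].O=C[CH:2]=[CH2:6]`

Let us draw the ring in which the bonds change: C1, C3, C8, C6, C2, C5, and back to C1. These six reacting atoms form the ring at the saddle point, which is exo, with the diene s-cis. The diene is `C[C:1]([CH:3]=[CH2:8])=[CH2:5]`, with a methyl group on C1, and its partner is `O=C[CH:2]=[CH2:6]`, with the aldehyde group on C2. The product we write as `C[C:1]1=[CH:3][CH2:8][CH2:6][C@@H:2](C=O)[CH2:5]1`.

We read the changes off the drawings. C8-C6 forms, and C5-C2 forms. C3-C1 rises to a double bond. C8-C3 drops to a single bond, C1-C5 drops to a single bond, and C6-C2 drops to a single bond. The methyl group stays on C1 and the aldehyde group stays on C2, which is a stereocentre in the product.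

That is the step. What we want to know now is its height, and a height is always quoted at some level. The saddle point and the minima on both sides were optimised once, at B3LYP-D3(BJ)/def2-SVP; each other level we take here is a single point on those structures. How does the barrier of this one step differ when we go from the geometry's own level to each of the others? And what does the same do to the reaction energy?

Before any energy goes on the board, we fix our convention: the level is B3LYP-D3(BJ)/def2-SVP in the gas phase and the energies are given in electronic energy, unless something else is named; a barrier is counted from the separated molecules.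

We take the shifts in order of the names. For the change of functional with the basis set kept, set against B3LYP-D3(BJ)/def2-SVP, PBE0-D3(BJ)/def2-SVP//B3LYP-D3(BJ)/def2-SVP lowers the barrier, counted from the separated molecules, by 2.1 kcal/mol, both in electronic energy in the gas phase. With the basis set changed as well, set against B3LYP-D3(BJ)/def2-SVP, PBE0-D3(BJ)/def2-TZVP//B3LYP-D3(BJ)/def2-SVP moves the barrier, counted from the separated molecules, by 0.6 kcal/mol, which counts as about the same, both in electronic energy in the gas phase. For the last level on our board, set against B3LYP-D3(BJ)/def2-SVP, ωB97M-V/def2-TZVP//B3LYP-D3(BJ)/def2-SVP raises the barrier, counted from the separated molecules, by 7.4 kcal/mol, both in electronic energy in the gas phase.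

Now the heights themselves, in the same order. In the calculation, the barrier in electronic energy above the separated molecules in the gas phase, always with the saddle point and the minima on both sides as optimised at B3LYP-D3(BJ)/def2-SVP, comes to 11.3 kcal/mol at B3LYP-D3(BJ)/def2-SVP, 9.2 kcal/mol at PBE0-D3(BJ)/def2-SVP, 11.9 kcal/mol at PBE0-D3(BJ)/def2-TZVP and 18.7 kcal/mol at ωB97M-V/def2-TZVP.

The reaction energies get a corner of the board to themselves. The geometry's own level gives a reaction energy of -45.4 kcal/mol in electronic energy between the separate, relaxed molecules of the two sides at B3LYP-D3(BJ)/def2-SVP in the gas phase. Next we write a reaction energy of -56.1 kcal/mol in electronic energy between the separate, relaxed molecules of the two sides at PBE0-D3(BJ)/def2-SVP//B3LYP-D3(BJ)/def2-SVP in the gas phase. Below it stands a reaction energy of -49.1 kcal/mol in electronic energy between the separate, relaxed molecules of the two sides at PBE0-D3(BJ)/def2-TZVP//B3LYP-D3(BJ)/def2-SVP in the gas phase. The last line of that corner is a reaction energy of -45.6 kcal/mol in electronic energy between the separate, relaxed molecules of the two sides at ωB97M-V/def2-TZVP//B3LYP-D3(BJ)/def2-SVP in the gas phase.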